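`CC(=O)[N-:9][N+:7](C)=[CH2:3].COB(OC)[C:4]#[CH:5]>>COB(OC)[C:4]1=[CH:5][N:9](C(C)=O)[N:7](C)[CH2:3]1`

`CC(=O)[N-:9][N+:7](C)=[CH2:3].CC(C)[C:4]#[CH:5]>>CC(=O)[N:9]1[N:7](C)[CH2:3][C:4](C(C)C)=[CH:5]1`

As drawn, from left to right, either reaction is a 1,3-dipolar cycloaddition of an azomethine imine to an alkyne.

What stays the same in both reactions is the azomethine imine, an open chain in which N7 carries a methyl group and a formal positive charge and is doubly bonded to the methylene carbon C3, while its neighbour N9 carries an acetyl group and a formal negative charge. Also shared is the alkyne's terminal carbon C5, which bears one hydrogen and is triply bonded to C4. In both reactions, C3-C4 and N9-C5 form, and no bond breaks as drawn: C3-N7 drops to a single bond, and C4-C5, triple in the alkyne, stands as a double bond in the product. The two nitrogens stay bonded to each other. The one group that is changed sits on C4, an atom that gains a bond: the dimethoxyboryl member has a boron atom attached there, bearing two methoxy groups, and the isopropyl member has the branched carbon of an isopropyl group. Each product is a neutral five-membered ring of C3, C4, C5, N9 and N7, with the changed group on C4, the acetyl group on N9 and the methyl group on N7.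

The energies at both levels rest on the geometries optimised at B3LYP-D3(BJ)/def2-SVP; at 1.0 kcal/mol or less a gap counts as too close to call; every barrier below is an electronic energy in the gas phase; either member's barrier starts from the separated molecules.

The dimethoxyboryl member's barrier stands at 4.0 kcal/mol and the isopropyl member's at 8.7 kcal/mol at B3LYP-D3(BJ)/def2-SVP: the dimethoxyboryl member has the lower barrier, by 4.7 kcal/mol.

At B3LYP-D3(BJ)/def2-TZVP, the dimethoxyboryl member has a barrier of 7.7 kcal/mol and the isopropyl member one of 12.3 kcal/mol; the gap is 4.6 kcal/mol, and the lower barrier is the dimethoxyboryl member's.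

Set against B3LYP-D3(BJ)/def2-SVP, B3LYP-D3(BJ)/def2-TZVP moves the dimethoxyboryl member's barrier by +3.7 kcal/mol and the isopropyl member's by +3.6 kcal/mol; with its sign, as the isopropyl member's barrier less the dimethoxyboryl member's, the gap reads +4.7 kcal/mol and then +4.6 kcal/mol: a move of 0.1 kcal/mol.

Across 99 counted pairs of 121 reactions in this class, by size, the median move is 3.6 kcal/mol for a barrier and 0.2 kcal/mol for a gap, and eight gaps of ten move by 0.7 kcal/mol or less; among the 71 pairs with a called gap at B3LYP-D3(BJ)/def2-SVP the order is the same at B3LYP-D3(BJ)/def2-TZVP for 65, the other way round for 1 and too close to call for 5; this pair is among those counted.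

As for a further pair of this class, the gap at B3LYP-D3(BJ)/def2-SVP stands for the gap at B3LYP-D3(BJ)/def2-TZVP, give or take 0.7 kcal/mol in eight cases of ten; a barrier by itself moves by 3.6 kcal/mol in the median, at least twice as far as a gap (0.2 kcal/mol); the 0.7 kcal/mol comes from the spread of the gaps' moves and says nothing of the error of either level.

This pair's own move of the gap, 0.1 kcal/mol, lies within the 0.7 kcal/mol that covers eight cases of ten; the dimethoxyboryl member has the lower barrier at B3LYP-D3(BJ)/def2-SVP and at B3LYP-D3(BJ)/def2-TZVP alike: the order holds.

How often such an estimate holds was counted on some computed cases of the class; for further cases it may hold less often.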